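`Fc1cccc([C@H:5]([F:8])[CH2:2][SiH3:9])c1>>Fc1cccc([CH:5]=[CH2:2])c1.[F:8][SiH3:9]`

`c1cc([C@@H:5]([F:8])[CH2:2][SiH3:9])ccn1>>[F:8][SiH3:9].c1cc([CH:5]=[CH2:2])ccn1`

Read from left to right, both reactions drawn here are of one class: each is a four-centre beta-elimination of a 2-substituted ethylsilane.

What stays the same in both reactions is the two-carbon chain and what hangs on it. C2 is a methylene carbon bearing a silyl group, whose silicon is Si9. C5 bears one hydrogen, the fluorine F8 and an aromatic ring. Silicon and fluorine therefore stand on neighbouring carbons, and that is the pair that reacts. In both, Si9-F8 forms, while Si9-C2 and C5-F8 break. C2-C5 rises to a double bond.

The one group that changes is the aromatic ring, and it is attached directly to C5, an atom that loses its bond to F8. Each ring has six members. The 3-fluorophenyl member carries a benzene ring with a fluorine meta to the point of attachment; this ring fluorine is a separate atom from F8, and its bond stays untouched. The 4-pyridyl member carries a pyridine ring, with the ring nitrogen para to the point of attachment.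

Each reaction gives fluorosilane, which contains the new Si9-F8 bond. The other product is an alkene with its ring intact: a fluorinated styrene from the 3-fluorophenyl member and a vinylpyridine from the 4-pyridyl member.

The numbers compared are electronic energies at B3LYP-D3(BJ)/def2-SVP; no lower barrier is named where the two lie within 1.0 kcal/mol; the energies in both media rest on the geometries optimised in the gas phase; for either member a barrier is the height above the reactant at its lowest located minimum.

For the 3-fluorophenyl member the barrier in the gas phase is 32.0 kcal/mol, for the 4-pyridyl member it is 33.5 kcal/mol, a gap of 1.5 kcal/mol with the 3-fluorophenyl member as the lower.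

The barriers in a conductor-like polarizable continuum model of toluene are 30.0 kcal/mol for the 3-fluorophenyl member and 32.0 kcal/mol for the 4-pyridyl member; the 3-fluorophenyl member's is the lower by 2.0 kcal/mol.

From the gas phase to the conductor-like model of toluene the 3-fluorophenyl member's barrier moves by -2.0 kcal/mol and the 4-pyridyl member's by -1.5 kcal/mol; taken as the 4-pyridyl member's barrier less the 3-fluorophenyl member's, the gap is +1.5 kcal/mol in the gas phase and +2.0 kcal/mol in the conductor-like model of toluene, a move of 0.5 kcal/mol.

Over 174 counted pairs, made of 131 reactions of this class, the sizes of the moves have these medians: 1.5 kcal/mol for a barrier, 0.5 kcal/mol for a gap; for eight of ten gaps the move is 1.1 kcal/mol or less; among the 141 pairs with a called gap in the gas phase the order is the same in the conductor-like model of toluene for 131, the other way round for none and too close to call for 10; the count takes in this pair too.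

For a further pair of this class, take the gap in the gas phase as the estimate of the gap in the conductor-like model of toluene, usually to within 1.1 kcal/mol; the barriers themselves move at least twice as far: 1.5 kcal/mol in the median against 0.5 kcal/mol; none of these numbers says how accurate the continuum model is.

With 0.5 kcal/mol, the move of this pair's gap lies within the allowance of 1.1 kcal/mol; the 3-fluorophenyl member has the lower barrier in the gas phase and in the conductor-like model of toluene alike: the order holds.

How often such an estimate holds was counted on some computed cases of the class; for further cases it may hold less often.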